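`C[Si](C)(C)/[CH:8]=[CH:3]/[CH2:6][B:9](Cl)Cl>>C[Si](C)(C)[C@H:8]([CH:3]=[CH2:6])[B:9](Cl)Cl`

`Cl[B:9](Cl)[CH2:6]/[CH:3]=[CH:8]/Cc1ccccc1>>Cl[B:9](Cl)[C@H:8](Cc1ccccc1)[CH:3]=[CH2:6]`

As drawn, from left to right, either reaction is a 1,3-borotropic shift of an allylboron compound.

Both molecules share one core: a chain of three carbons, C6, C3 and C8, with a double bond between C3 and C8 and a boron atom, B9, on the methylene end C6. B9 carries two chlorine atoms, and these stay on it throughout. In each reaction the boron passes from one end of the chain to the other: B9-C8 forms and B9-C6 breaks. Along the chain, C6-C3 rises to a double bond and C3-C8 drops to a single bond.

The one group that changes is the substituent on C8. In the trimethylsilyl member, C8 carries a silicon atom bearing three methyl groups. In the benzyl member, C8 carries a methylene carbon bearing a phenyl ring. Either way, the group sits directly on an atom that gains a bond, the new one to boron, with C3 between it and C6.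

Each product has a stereocentre at C8, which bears a hydrogen, its group, the dichloroboryl group and a vinyl group. That vinyl group is made of C3 and C6, and C6 is now its terminal methylene.

One set of geometries, from B3LYP-D3(BJ)/def2-SVP, serves both kinds of energy, and the harmonic frequencies come from there too; the zero of both barriers is the reactant at its lowest located minimum; the level and the medium stay the same throughout: B3LYP-D3(BJ)/def2-SVP, in the gas phase; gaps of 1.0 kcal/mol or less are left uncalled; a free energy here means 298.15 K and an ideal gas at 1 atm for every molecule.

The trimethylsilyl member comes to a barrier of 21.2 kcal/mol in electronic energy, the benzyl member to one of 23.6 kcal/mol; the gap is 2.4 kcal/mol, and the lower barrier is the trimethylsilyl member's.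

In free energy the calculation gives 23.8 kcal/mol for the trimethylsilyl member and 25.5 kcal/mol for the benzyl member; between the two lies a gap of 1.7 kcal/mol, the trimethylsilyl member being the lower.

From electronic energy to free energy the trimethylsilyl member's barrier moves by +2.6 kcal/mol and the benzyl member's by +1.9 kcal/mol: the gap (the benzyl member's barrier less the trimethylsilyl member's) goes from +2.4 kcal/mol to +1.7 kcal/mol and so moves by 0.7 kcal/mol.

For the 90 pairs counted in this class, which 91 reactions make up, the median size of a barrier's move is 2.5 kcal/mol, that of a gap's move 0.6 kcal/mol; 1.0 kcal/mol or less holds for eight of ten gaps; counted over the 56 pairs whose gap is called in electronic energy: the same order in free energy in 52, the other order in none, too close to call in 4; the count holds this pair too.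

With a further pair of the class in view, carry the gap over from electronic energy to free energy unchanged and allow 1.0 kcal/mol, which covers eight cases of ten; against a gap's 0.6 kcal/mol, a barrier's own median move is 2.5 kcal/mol: twice as much or more; how true the harmonic treatment is lies outside these numbers.

Here the gap moves by 0.7 kcal/mol and so lies within the 1.0 kcal/mol that eight of ten keep; and the order stands: the lower barrier is the trimethylsilyl member's in electronic energy and in free energy.

How often such an estimate holds was counted on some computed cases of the class; for further cases it may hold less often.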